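`C[C:7]([CH3:8])=[CH:4]/[CH:6]=[N:3]/C1CC1>>C[C:7](=[CH2:8])/[CH:4]=[CH:6]\[NH:3]C1CC1`

`C/[N:3]=[CH:6]/[CH:4]=[C:7](C)[CH3:8]>>C[NH:3]/[CH:6]=[CH:4]\[C:7](C)=[CH2:8]`

The pair shown is made of two reactions of a single class: each time, from left to right as drawn, a [1,5] sigmatropic shift of hydrogen from a methyl group, cis to the imine carbon and facing the lone pair of nitrogen, to the nitrogen of a 1-azadiene, giving a dienamine.

The single change between the two reactions is the group on N3: a cyclopropyl group in the cyclopropyl member, a methyl group in the methyl member. Each left-hand side is an azadiene with the chain N3, C6, C4, C7, C8, in which C8 is a methyl carbon carrying H8. Each right-hand side is a dienamine, with the former H8 on N3 and C8 as a methylene end. The H8-N3 bond is new on the right-hand side, and the H8-C8 bond is gone. C6-N3 drops to a single bond, C4-C6 rises to a double bond, C7-C4 drops to a single bond, and C8-C7 rises to a double bond. In both members the changed group stands directly on N3, one of the atoms whose bonds change, on the left-hand side and on the right-hand side alike.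

Right-hand side less left-hand side, taken between the reactant and the product, each at its lowest located minimum: that is either member's reaction energy; in the solvent model no structure is relaxed again: reactants and products stand as optimised in the gas phase; what is compared throughout is the electronic reaction energy at B3LYP-D3(BJ)/def2-SVP; lower means further towards the negative; at 1.0 kcal/mol or less apart, two reaction energies are too close to call.

Taken in the gas phase, the reaction energy is 6.0 kcal/mol in the cyclopropyl member's case and 3.6 kcal/mol in the methyl member's: the methyl member is lower in reaction energy by 2.4 kcal/mol.

In a conductor-like polarizable continuum model of acetonitrile the cyclopropyl member shows a reaction energy of 6.7 kcal/mol, the methyl member one of 2.7 kcal/mol, so that the methyl member lies 4.0 kcal/mol lower.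

The methyl member's reaction energy less the cyclopropyl member's equals the energy of an exchange on paper, in which the methyl member's reaction runs forwards and the cyclopropyl member's backwards.

The step from the gas phase to the conductor-like model of acetonitrile changes the reaction energy of the cyclopropyl member by +0.7 kcal/mol and that of the methyl member by -0.9 kcal/mol; the difference was -2.4 kcal/mol and becomes -4.0 kcal/mol: a change of 1.6 kcal/mol.

Within the class (146 counted pairs from 120 reactions), one reaction energy shifts by 0.7 kcal/mol and a pair's difference by 0.9 kcal/mol (median sizes); in eight pairs out of ten the difference changes by 1.9 kcal/mol at most; a lower member is named in the gas phase in 95 pairs; in the conductor-like model of acetonitrile that member stays lower in 87, gives way in none, and the call is too close in 8; the pairs counted for the class include this pair.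

For a pair of the class that was not counted, estimate the difference in the conductor-like model of acetonitrile by the one in the gas phase; eight times out of ten the two lie within 1.9 kcal/mol; the ranking is kept in 87 of 95 ranked pairs; for a single reaction energy the median shift, 0.7 kcal/mol, is not above the 0.9 kcal/mol by which a difference changes; agreement between the two settings is counted; the accuracy of the continuum model is a separate matter.

In this pair the difference changes by 1.6 kcal/mol, within the rule's 1.9 kcal/mol; in the gas phase as in the conductor-like model of acetonitrile, the lower reaction energy belongs to the methyl member.

How often such an estimate holds was counted on some computed cases of the class; for further cases it may hold less often.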